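`N#CC[N:5]=[N+:3]=[N-:2].c1coc([C:9]#[CH:4])n1`

N5 of the azide carries a methylene group, and that methylene carries a cyano group. At the alkyne, C9 carries an oxazole ring, attached through the ring carbon that stands between the oxygen and the nitrogen, and C4 at the other end carries a hydrogen. N3 stands between N5 and N2 and bears the positive formal charge, while N2 bears the negative one. The reaction as drawn is `N#CC[N:5]=[N+:3]=[N-:2].c1coc([C:9]#[CH:4])n1>>N#CC[n:5]1[n:3][n:2][c:9](-c2ncco2)[cH:4]1`.

Two bonds form, N5-C4 and N2-C9. In the product, N5 is joined to C4 and N2 to C9, so the oxazole ring stands on the ring carbon next to N2.

The step drawn here, read from left to right, is a 1,3-dipolar cycloaddition of an azide to an alkyne.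

How high is the saddle point on the way to that ring, and is the answer one number or several?

Unless the sentence names something else, read every energy as electronic energy at ωB97M-V/def2-TZVP on geometries from B3LYP-D3(BJ)/def2-SVP in the gas phase and every barrier as measured from the separated molecules. Read so, the calculation gives the step a barrier of 19.5 kcal/mol above the separated molecules, in electronic energy at ωB97M-V/def2-TZVP//B3LYP-D3(BJ)/def2-SVP in the gas phase.

What happens once the vibrations enter through their zero-point energy? The step then has a barrier of 20.0 kcal/mol above the separated molecules, in electronic energy with zero-point energy at ωB97M-V/def2-TZVP//B3LYP-D3(BJ)/def2-SVP in the gas phase.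

And with the thermal terms of enthalpy? Here the step shows a barrier of 19.8 kcal/mol above the separated molecules, in enthalpy at ωB97M-V/def2-TZVP//B3LYP-D3(BJ)/def2-SVP in the gas phase. The barrier, counted from the separated molecules, moves by 0.3 kcal/mol when enthalpy takes the place of electronic energy at B3LYP-D3(BJ)/def2-SVP in the gas phase: the two values count as about the same.

Where does free energy place the same saddle point? The calculation arrives at a barrier of 30.9 kcal/mol above the separated molecules, in free energy (harmonic, 1 atm) at ωB97M-V/def2-TZVP//B3LYP-D3(BJ)/def2-SVP in the gas phase. The barrier, counted from the separated molecules, rises by 11.4 kcal/mol when free energy (harmonic, 1 atm) takes the place of electronic energy at B3LYP-D3(BJ)/def2-SVP in the gas phase.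

Does the treatment of the low modes change that figure? With the low-mode treatment, the step carries a barrier of 32.6 kcal/mol above the separated molecules, in free energy (low modes after Grimme, 1 atm) at ωB97M-V/def2-TZVP//B3LYP-D3(BJ)/def2-SVP in the gas phase.

One choice remains open, the standard state. The standard state of a free energy for a dissolved substance is the reference concentration at which the free energy of each molecule is counted. On that footing, the harmonic treatment yields a barrier of 29.0 kcal/mol above the separated molecules, in free energy (harmonic, 1 M) at ωB97M-V/def2-TZVP//B3LYP-D3(BJ)/def2-SVP in the gas phase. The low-mode treatment yields a barrier of 30.8 kcal/mol above the separated molecules, in free energy (low modes after Grimme, 1 M) at ωB97M-V/def2-TZVP//B3LYP-D3(BJ)/def2-SVP in the gas phase.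

Where does the step lead once the saddle point is passed?

The path shows a reaction energy that comes to -67.5 kcal/mol between the minima at the two ends of the path, in electronic energy at B3LYP-D3(BJ)/def2-SVP in the gas phase.

It also shows a reaction energy that comes to -70.2 kcal/mol between the minima at the two ends of the path, in electronic energy at ωB97M-V/def2-TZVP//B3LYP-D3(BJ)/def2-SVP in the gas phase.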